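How high is the barrier to this step? Turn to the drawing and read it atom by atom: `[Pd+:3](<-[OH:6][B-:5]([c:1]1ccc(F)cc1)(O)O)(<-[P:4](C1CCCCC1)(c1ccccc1-c1c([O:2]C)cccc1OC)C1CCCCC1)[c:7]1c(ncn1C)[N+]([O-])=O>>[Pd:3](<-[OH:6][B:5](O)O)([c:1]1ccc(F)cc1)(<-[P:4](C1CCCCC1)(c1ccccc1-c1c([O:2]C)cccc1OC)C1CCCCC1)[c:7]1n(C)cnc1[N+]([O-])=O`. The change drawn is a transmetalation from boron to palladium. Every figure you meet below has one origin. The origin of both energies and geometries is the neural network potential OrbMol v2. Take palladium first: at the start Pd3 carries a positive charge and holds the phosphorus P4, the oxygen O6 and the ring carbon C7 of an imidazole. The ring carbon next to C7 bears the nitro group, and the ring nitrogen on its other side bears a methyl group. The phosphine is dimethoxybiphenylyl dicyclohexylphosphine, bound through P4. Now boron: B5 carries a negative charge, the fluorophenyl ring through C1, and hydroxyl groups beside O6, which keeps its hydrogen H6 and links boron to palladium. The drawing leaves it out, but C1 bridges B5 and Pd3 from the start. C1 leaves B5 for Pd3. In the end form, palladium holds both aryl groups and boron has lost its charge.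

The forecaster, who saw only the drawing, judged that much of the reorganisation had already been done, with boron tetrahedral, bridged to the cationic metal by O6, and C1 already leaning on palladium opposite the phosphine. That pictured a short, early-to-middle shift with a modest barrier. The nitroimidazolyl group on C7 withdrew electrons, the forecaster reasoned, and left palladium keener to pull the fluoroaryl group off boron, while the para fluorine did little to C1. The strongly donating phosphine opposite C1 weakened the incoming bond, however, and that demanded real stretching of C1-B5 at the saddle point. There the forecaster placed C1 bridging both centres, with the bond to palladium only slightly longer than its final value and boron beginning to flatten. For the end form the forecaster saw the charge separation collapse into a neutral diaryl palladium and a neutral trigonal boric acid held weakly through O6. Forming the strong metal-aryl bond and relieving that separation seemed enough to outweigh the lost donor strength of O6 and the strain of two neighbouring aryl groups, and a moderately downhill step was the call.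

What did the calculation find? The scale is gas-phase electronic energy, from the first minimum, unless noted. The step demands a climb of 10.9 kcal/mol in electronic energy to the saddle point. The path was followed from one starting conformer. The guess for the barrier in electronic energy, 10.0 kcal/mol, turned out 0.9 kcal/mol too low. With thermal terms added you read 10.3 kcal/mol as the free energy of activation at 298 K (low modes after Grimme). The calculation also gives 22.4 kcal/mol in electronic energy for the reverse step. And the end of the step? Counted from the start, the final form is 11.5 kcal/mol lower in electronic energy. For the end minus the start in electronic energy the forecast came to -12.0 kcal/mol, 0.5 kcal/mol too low. The free energy of the step at 298 K comes to -11.8 kcal/mol. The potential imitates ωB97M-V with def2-TZVPD.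

Now look at the saddle point itself, and begin with the bonds that change. Before the step Pd3-C1 is 2.34 Å, at the saddle point 2.13 Å, after the step 2.03 Å. On the forming bond at the transition state the forecaster gave 2.22 Å, which is 0.09 Å too long. C1-B5 is 1.65 Å before the step and 2.00 Å in the transition structure. The guess of 1.90 Å for the breaking bond at the transition state was 0.10 Å too short. What surrounds palladium at that moment? Around Pd3, C1 faces P4 and O6 faces C7 at the saddle. The angle P4-Pd3-C1 is 172° in the transition structure and 178° after the step. At the saddle point the angle C1-Pd3-O6 comes to 77°; it is 67° before the step and 91° after the step. Turn to the other partners on the metal. Pd3-P4 reads 2.31 Å in the transition structure, against 2.26 Å before the step and 2.40 Å after the step. Pd3-C7 stays at 1.96 Å throughout. And boron? The total of the angles between the oxygens at B5 moves from 330° through 344° at the saddle point to 360°. One contact remains, between the hydrogen H6 on O6 and the methoxy oxygen O2 on the biphenyl. At the saddle point the distance H6···O2 stands at 2.5 Å; it is 2.3 Å before the step and 3.0 Å after the step. No further arrangement of the groups round palladium was computed.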